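Bonds to make and break, read off `F[C@@H:1]1[CH:2]=[CH:6][CH:4]=[CH:5]1>>F[C:1]1=[CH:2][CH:6]=[CH:4][CH2:5]1`: H1-C5 is made, H1-C1 is broken. The step drawn here, read from left to right, is a [1,5]-sigmatropic hydrogen shift.

The reactant is a fluorinated cyclopentadiene: a five-membered ring of carbons, with no other ring atoms. Going round the ring, the atoms come as C1, C2, C6, C4, C5, and then back to C1. Note to later me: the labels do not run in ring order, and C6 sits between C2 and C4, so read the connections off the labelled structure. C1 is the one saturated ring carbon. It carries the fluorine and H1, and its two ring neighbours are C2 and C5. The other four carbons carry one hydrogen each and make up the diene, with double bonds C2-C6 and C4-C5 joined by the single bond C6-C4.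

H1 starts on C1 and ends on C5, and these two carbons are directly bonded in the ring, so the hydrogen changes to a neighbouring atom. The fluorine stands on C1 on both sides. The two bonds to H1 are not the whole list: four carbon-carbon bonds change order as well. C1-C2 rises to a double bond. C2-C6 drops to a single bond. C6-C4 rises to a double bond. C4-C5 drops to a single bond. The ring keeps its five carbons.

New in the product: C5 is now the saturated carbon, a methylene carbon holding the former H1 and its original hydrogen, and C1 bears the fluorine and no hydrogen.

Counted from the reactant at its lowest located minimum: electronic energies, gas phase, geometries from B3LYP-D3(BJ)/def2-SVP throughout. Between B3LYP-D3(BJ)/def2-SVP and B3LYP-D3(BJ)/def2-TZVP this step's barrier moves by +2.4 kcal/mol: from 25.5 kcal/mol to 27.9 kcal/mol. Eight of ten of the 502 steps of its class computed alike show a move between +0.7 kcal/mol and +1.9 kcal/mol, with a median of +1.4 kcal/mol: this step lies over the upper end of that span. A next step of this class computed alike: its barrier at B3LYP-D3(BJ)/def2-SVP plus the class's median, give or take 0.7 kcal/mol, is what to expect at B3LYP-D3(BJ)/def2-TZVP: it held in eight of ten or more of these steps. For this step the sum did not come within the allowance: 26.9 kcal/mol, 1.0 kcal/mol from its barrier at B3LYP-D3(BJ)/def2-TZVP.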